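`CC[C:3](=[O:2])[CH2:9][B:5]1OCCCO1`

How high is the barrier for this step, and how much does that number depend on the level of theory?

One bond has to form, B5-O2, and one has to break, B5-C9. Here is the step as drawn: `CC[C:3](=[O:2])[CH2:9][B:5]1OCCCO1>>CC[C:3]([O:2][B:5]1OCCCO1)=[CH2:9]`. Read the left side atom by atom. C3 is a carbonyl carbon, double-bonded to O2, and it carries an ethyl group and the methylene carbon C9. C9 in turn is bonded to the boron atom B5, and B5 belongs to a six-membered ring with two oxygens and three carbons. So the four atoms B5, C9, C3 and O2 form a chain, and the two ends of that chain are the atoms that have to join. On the right side B5 is bonded to O2, and C9 has become a methylene end. In the same step, C9-C3 rises to a double bond and C3-O2 drops to a single bond. The ring on boron is the same on both sides, and C9 keeps both its hydrogens. As drawn, from left to right, this step is a 1,3-shift of boron from carbon to oxygen in an alpha-boryl ketone.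

Now to your question. The saddle point and the minima on both sides were optimised at B3LYP-D3(BJ)/def2-SVP, and every other level is a single point on those geometries. That leaves three things open. What does going to another level do to the barrier? How high is the barrier at each level? And where does the product lie at each level?

A word on the numbers to come: the setting, unless another is named: electronic energy, B3LYP-D3(BJ)/def2-SVP, the gas phase, with a barrier measured from the reactant at its lowest located minimum.

Take the shifts before the barriers, one level at a time. Begin with the level that shares its basis set with the geometry's own: set against B3LYP-D3(BJ)/def2-SVP, B3LYP/def2-SVP//B3LYP-D3(BJ)/def2-SVP moves the barrier, counted from the reactant at its lowest located minimum, by 0.2 kcal/mol: the two values count as about the same; both barriers are in electronic energy in the gas phase. Now change both the functional and the basis set: set against B3LYP-D3(BJ)/def2-SVP, M06-2X/def2-TZVP//B3LYP-D3(BJ)/def2-SVP lowers the barrier, counted from the reactant at its lowest located minimum, by 2.1 kcal/mol; both barriers are in electronic energy in the gas phase. Next, keep that basis set and change the functional once again: set against B3LYP-D3(BJ)/def2-SVP, ωB97M-V/def2-TZVP//B3LYP-D3(BJ)/def2-SVP lowers the barrier, counted from the reactant at its lowest located minimum, by 1.8 kcal/mol; both barriers are in electronic energy in the gas phase.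

With the shifts in hand, turn to the barriers themselves. Level after level on the same structures (the saddle point and the minima on both sides, from B3LYP-D3(BJ)/def2-SVP), the barrier in electronic energy above the reactant at its lowest located minimum in the gas phase reads 28.9 kcal/mol at B3LYP-D3(BJ)/def2-SVP, 28.7 kcal/mol at B3LYP/def2-SVP, 26.8 kcal/mol at M06-2X/def2-TZVP, 27.1 kcal/mol at ωB97M-V/def2-TZVP and 27.9 kcal/mol at ωB97X-D/def2-SVP.

That leaves the product, taken in the same order of levels. For the geometry's own level, the two minima are separated by a -9.3 kcal/mol reaction energy between the reactant and the product, each at its lowest located minimum, in electronic energy at B3LYP-D3(BJ)/def2-SVP in the gas phase. Beside it stands a -9.8 kcal/mol reaction energy between the reactant and the product, each at its lowest located minimum, in electronic energy at B3LYP/def2-SVP//B3LYP-D3(BJ)/def2-SVP in the gas phase. Then comes a -11.9 kcal/mol reaction energy between the reactant and the product, each at its lowest located minimum, in electronic energy at M06-2X/def2-TZVP//B3LYP-D3(BJ)/def2-SVP in the gas phase. Next in line is a -8.2 kcal/mol reaction energy between the reactant and the product, each at its lowest located minimum, in electronic energy at ωB97M-V/def2-TZVP//B3LYP-D3(BJ)/def2-SVP in the gas phase. The series closes with a -7.2 kcal/mol reaction energy between the reactant and the product, each at its lowest located minimum, in electronic energy at ωB97X-D/def2-SVP//B3LYP-D3(BJ)/def2-SVP in the gas phase.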